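What do the four rival ring closures of `C=[N+]([O-])c1ccccc1` with `C/C=C\OC(F)(F)F` look like at their transition states, and what barrier does each have?

The bonds change in a ring of five atoms. Three of them come from `c1ccc([N+:7](=[CH2:5])[O-:3])cc1`: the methylene end C5, the nitrogen N7, which carries the phenyl group and a positive formal charge, and the oxygen O3, which carries a negative formal charge. Two come from `C/[CH:9]=[CH:4]\OC(F)(F)F`: C9, which bears the methyl group, and C4, which bears the trifluoromethoxy group. C5 and O3 are the two ends that must bond to the two alkene carbons, and the ends can be matched in two ways.

In one matching, drawn as `c1ccc([N+:7](=[CH2:5])[O-:3])cc1.C/[CH:9]=[CH:4]\OC(F)(F)F>>C[C@@H:9]1[CH2:5][N:7](c2ccccc2)[O:3][C@@H:4]1OC(F)(F)F`, C5-C9 forms and O3-C4 forms; the methyl-bearing carbon ends up at carbon. In the other, drawn as `c1ccc([N+:7](=[CH2:5])[O-:3])cc1.C/[CH:9]=[CH:4]\OC(F)(F)F>>C[C@@H:9]1[O:3][N:7](c2ccccc2)[CH2:5][C@@H:4]1OC(F)(F)F`, C5-C4 forms and O3-C9 forms; the methyl-bearing carbon ends up at oxygen. In both matchings C5-N7 drops to a single bond and C9-C4 drops to a single bond.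

Each matching then goes by two names, exo and endo, with the same bonds made. The exo and the endo methyl-bearing carbon at carbon paths both lead to `C[C@@H]1CN(c2ccccc2)O[C@@H]1OC(F)(F)F`, and the exo and the endo methyl-bearing carbon at oxygen paths both lead to `C[C@@H]1ON(c2ccccc2)C[C@@H]1OC(F)(F)F`. That leaves four paths from one pair of molecules, and the open questions are plain. How far have the forming bonds come at each saddle point? How high is each barrier? Do the barriers separate the two matchings, the two names, or both?

Each path is now followed to its saddle point, with the lengths of the two forming bonds and the share of their change already made. The bond orders are of Wiberg's kind, in the IAO basis, at B3LYP-D3(BJ)/def2-SVP. Take the exo case at carbon. Its saddle point has lengths of 2.18 Å for C5-C9 and 2.21 Å for O3-C4 at the transition state of the exo methyl-bearing carbon at carbon path, and on average the two forming bonds stand at 33% of their change in bond order. The exo case at oxygen has lengths of 2.18 Å for C5-C4 and 2.17 Å for O3-C9 at the transition state of the exo methyl-bearing carbon at oxygen path, and on average the two forming bonds stand at 34% of their change in bond order. The endo case at carbon has lengths of 2.17 Å for C5-C9 and 2.21 Å for O3-C4 at the transition state of the endo methyl-bearing carbon at carbon path, and on average the two forming bonds stand at 34% of their change in bond order. The endo case at oxygen, in turn, has lengths of 2.16 Å for C5-C4 and 2.20 Å for O3-C9 at the transition state of the endo methyl-bearing carbon at oxygen path, and on average the two forming bonds stand at 35% of their change in bond order.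

Now the barriers. Energies are given in electronic energy at ωB97M-V/def2-TZVP//B3LYP-D3(BJ)/def2-SVP in the gas phase and a barrier is counted from the separated molecules, unless something else is named. In rising order of the barrier in electronic energy above the separated molecules at ωB97M-V/def2-TZVP//B3LYP-D3(BJ)/def2-SVP in the gas phase: the exo methyl-bearing carbon at oxygen path, 9.4 kcal/mol, and the exo methyl-bearing carbon at carbon path, 9.5 kcal/mol, about the same; the endo methyl-bearing carbon at carbon path, 11.2 kcal/mol, and the endo methyl-bearing carbon at oxygen path, 11.5 kcal/mol, about the same. Setting the two exo paths side by side, the barrier in electronic energy above the separated molecules at ωB97M-V/def2-TZVP//B3LYP-D3(BJ)/def2-SVP in the gas phase of the exo methyl-bearing carbon at oxygen path and that of the exo methyl-bearing carbon at carbon path lie 0.1 kcal/mol apart, which counts as about the same. The exo methyl-bearing carbon at oxygen path and the exo methyl-bearing carbon at carbon path lie too close to name a winner. How do the endo paths stand against the exo path at oxygen? The barrier in electronic energy above the separated molecules at ωB97M-V/def2-TZVP//B3LYP-D3(BJ)/def2-SVP in the gas phase of the endo methyl-bearing carbon at carbon path lies 1.8 kcal/mol above that of the exo methyl-bearing carbon at oxygen path. In the same way, the barrier in electronic energy above the separated molecules at ωB97M-V/def2-TZVP//B3LYP-D3(BJ)/def2-SVP in the gas phase of the endo methyl-bearing carbon at oxygen path lies 2.1 kcal/mol above that of the exo methyl-bearing carbon at oxygen path. The series as a whole spans a range of 2.1 kcal/mol between the lowest and the highest value of the barrier in electronic energy above the separated molecules at ωB97M-V/def2-TZVP//B3LYP-D3(BJ)/def2-SVP in the gas phase in the series.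

The same four saddle points have a second set of barriers. The exo paths show a barrier of 3.9 kcal/mol in electronic energy above the separated molecules at B3LYP-D3(BJ)/def2-SVP in the gas phase on the exo methyl-bearing carbon at carbon path and a barrier of 4.1 kcal/mol in electronic energy above the separated molecules at B3LYP-D3(BJ)/def2-SVP in the gas phase on the exo methyl-bearing carbon at oxygen path. The endo paths show a barrier of 4.3 kcal/mol in electronic energy above the separated molecules at B3LYP-D3(BJ)/def2-SVP in the gas phase on the endo methyl-bearing carbon at carbon path and a barrier of 5.6 kcal/mol in electronic energy above the separated molecules at B3LYP-D3(BJ)/def2-SVP in the gas phase on the endo methyl-bearing carbon at oxygen path.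

What sets the saddle points apart in their shape? How evenly do the two forming bonds develop there? In rising order of the synchronicity at the transition state: the endo methyl-bearing carbon at carbon path, 0.83, and the exo methyl-bearing carbon at carbon path, 0.84, about the same; the endo methyl-bearing carbon at oxygen path, 0.91, and the exo methyl-bearing carbon at oxygen path, 0.92, about the same. Where do the saddle points stand between the separated molecules and the rings? The transition state is early in all four paths.

Now the reaction energies, for the two rings and their exo and endo routes. In rising order of the reaction energy in electronic energy between the separate, relaxed molecules of the two sides at ωB97M-V/def2-TZVP//B3LYP-D3(BJ)/def2-SVP in the gas phase: the endo methyl-bearing carbon at carbon path, -44.8 kcal/mol, and the exo methyl-bearing carbon at carbon path, -44.8 kcal/mol, about the same; the exo methyl-bearing carbon at oxygen path, -40.3 kcal/mol; the endo methyl-bearing carbon at oxygen path, -38.5 kcal/mol. Does the reaction energy go along with the barrier here?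

Among the four paths, in two of the three pairs that differ in both, the lower barrier in electronic energy above the separated molecules at ωB97M-V/def2-TZVP//B3LYP-D3(BJ)/def2-SVP in the gas phase goes with the lower reaction energy between the separate, relaxed molecules of the two sides, in the other one with the higher: the two do not go one way together; in one further pair the barrier differs though the reaction energy does not.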